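Note to self, groups at the reacting atoms in `Cc1cccc([C:8]#[N+:5][S-:2])c1.Br[C:1]#[CH:9]>>Cc1cccc(-[c:8]2[n:5][s:2][c:1](Br)[cH:9]2)c1`: C8 carries a meta-tolyl ring, C1 carries bromine, C9 carries one hydrogen, and S2 has N5 as its only neighbour. The step drawn here, read from left to right, is a 1,3-dipolar cycloaddition of a nitrile sulfide to an alkyne.

The dipole, `Cc1cccc([C:8]#[N+:5][S-:2])c1`, has a triple bond between C8 and N5, a formal plus on N5 and a formal minus on S2. The alkyne, `[CH:9]#[C:1]Br`, is bromoethyne, with its triple bond between C1 and C9. The product, `Cc1cccc(-[c:8]2[cH:9][c:1](Br)[s:2][n:5]2)c1`, is an uncharged isothiazole: a five-membered ring of one sulfur, one nitrogen and three carbons, with a meta-tolyl group and a bromine as its substituents. Two bonds are new on the product side: C8-C9 forms, joining the tolyl-bearing carbon to the alkyne's hydrogen-bearing carbon, and S2-C1 forms, joining sulfur to the bromine-bearing carbon. As drawn, no pair of bonded atoms comes apart. C8-N5 and C9-C1, each a triple bond on the reactant side, are ring bonds on the product side. The formal charges on N5 and S2 are gone too.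

By reaction energy is meant the difference between the separate, relaxed molecules of the two sides; all energies are electronic energies in the gas phase; one set of geometries, optimised at B3LYP-D3(BJ)/def2-SVP, serves both levels. This step's reaction energy reads -76.3 kcal/mol at B3LYP/def2-SVP and -83.8 kcal/mol at B3LYP-D3(BJ)/def2-SVP; the shift is -7.5 kcal/mol. Within the class, over 396 counted steps, the shift has its median at -8.8 kcal/mol; -10.6 kcal/mol to -7.0 kcal/mol holds eight of ten; among those counted, this step lies inside that span. For a further step in this class, take 8.8 kcal/mol off its reaction energy at B3LYP/def2-SVP to estimate the one at B3LYP-D3(BJ)/def2-SVP, with a margin of 1.8 kcal/mol, as far as that span reaches from the median; that margin is on the change of level alone. Applied to this step, the rule turns -76.3 kcal/mol into -85.1 kcal/mol (less 8.8 kcal/mol); the calculation at B3LYP-D3(BJ)/def2-SVP has -83.8 kcal/mol, 1.3 kcal/mol away, inside the margin.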